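`COC(=O)[CH:7]=[N+:3]=[N-:9].C[C:5]1=[CH:8]C1`

Five atoms carry all the change in this step: C7, N3 and N9 of the diazo ester `COC(=O)C=[N+]=[N-]`, and C5 and C8 of the methylcyclopropene `CC1=CC1`. At the saddle point these reacting atoms form a ring of five, with the ester carbonyl group s-trans to the C7-N3 double bond. Written with labels, the step is `COC(=O)[CH:7]=[N+:3]=[N-:9].C[C:5]1=[CH:8]C1>>COC(=O)[C@@H:7]1[N:3]=[N:9][C@:5]2(C)C[C@H:8]12`.

Read off the drawings, the carbon end of the diazo unit, C7, which also bears the ester group, meets the unsubstituted alkene carbon, and C7-C8 forms. The terminal nitrogen meets the carbon that bears the methyl group, and N9-C5 forms. C8-C5 drops to a single bond, and so does C7-N3. The product `COC(=O)[C@@H]1N=N[C@]2(C)C[C@H]12` keeps its three-membered ring, now joined along one edge to a new five-membered ring that holds two nitrogen atoms.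

The saddle point and the minima on both sides were optimised at B3LYP-D3(BJ)/def2-SVP in the gas phase; every other level is a single point on those structures. How high is the barrier at the geometry's own level? What do the other four levels give for the same saddle point? How far does each stand from the first number?

A word on conventions comes first: energies are given in electronic energy at B3LYP-D3(BJ)/def2-SVP in the gas phase, unless something else is named, and a barrier is counted from the separated molecules. For the approach of the two molecules the calculation finds a barrier of 9.7 kcal/mol in electronic energy above the separated molecules at B3LYP-D3(BJ)/def2-SVP in the gas phase. The same method with the other basis set yields a barrier of 12.8 kcal/mol in electronic energy above the separated molecules at B3LYP-D3(BJ)/def2-TZVP//B3LYP-D3(BJ)/def2-SVP in the gas phase. Next in the row comes a barrier of 12.1 kcal/mol in electronic energy above the separated molecules at PBE0-D3(BJ)/def2-TZVP//B3LYP-D3(BJ)/def2-SVP in the gas phase. The fourth value is a barrier of 14.1 kcal/mol in electronic energy above the separated molecules at ωB97M-V/def2-TZVP//B3LYP-D3(BJ)/def2-SVP in the gas phase. The row closes with a barrier of 16.3 kcal/mol in electronic energy above the separated molecules at ωB97X-D/def2-TZVP//B3LYP-D3(BJ)/def2-SVP in the gas phase.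

What does ring closure give back? At the geometry's own level the computed value is a reaction energy of -50.6 kcal/mol in electronic energy between the separate, relaxed molecules of the two sides at B3LYP-D3(BJ)/def2-SVP in the gas phase. Then come a reaction energy of -45.7 kcal/mol in electronic energy between the separate, relaxed molecules of the two sides at B3LYP-D3(BJ)/def2-TZVP//B3LYP-D3(BJ)/def2-SVP in the gas phase and a reaction energy of -55.6 kcal/mol in electronic energy between the separate, relaxed molecules of the two sides at PBE0-D3(BJ)/def2-TZVP//B3LYP-D3(BJ)/def2-SVP in the gas phase. The remaining two levels give a reaction energy of -56.4 kcal/mol in electronic energy between the separate, relaxed molecules of the two sides at ωB97M-V/def2-TZVP//B3LYP-D3(BJ)/def2-SVP in the gas phase and a reaction energy of -53.2 kcal/mol in electronic energy between the separate, relaxed molecules of the two sides at ωB97X-D/def2-TZVP//B3LYP-D3(BJ)/def2-SVP in the gas phase.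

Now the shifts against the starting level, in the same order. In electronic energy in the gas phase, the change from B3LYP-D3(BJ)/def2-SVP to B3LYP-D3(BJ)/def2-TZVP//B3LYP-D3(BJ)/def2-SVP raises the barrier, counted from the separated molecules, by 3.1 kcal/mol. In electronic energy in the gas phase, the change from B3LYP-D3(BJ)/def2-SVP to PBE0-D3(BJ)/def2-TZVP//B3LYP-D3(BJ)/def2-SVP raises the barrier, counted from the separated molecules, by 2.4 kcal/mol. In electronic energy in the gas phase, the change from B3LYP-D3(BJ)/def2-SVP to ωB97M-V/def2-TZVP//B3LYP-D3(BJ)/def2-SVP raises the barrier, counted from the separated molecules, by 4.4 kcal/mol. In electronic energy in the gas phase, the change from B3LYP-D3(BJ)/def2-SVP to ωB97X-D/def2-TZVP//B3LYP-D3(BJ)/def2-SVP raises the barrier, counted from the separated molecules, by 6.6 kcal/mol.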